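Reacting atoms and what sits on them, as drawn in `N#Cc1ccc(-c2cccc(-[c:4]3[n:6][s:7][c:2](=O)[o:3]3)c2)cc1>>N#Cc1ccc(-c2cccc([C:4]#[N+:6][S-:7])c2)cc1.O=[C:2]=[O:3]`: C4 carries the aryl substituent, a benzene ring that has, meta to C4, a second benzene ring, and that second ring has a cyano group para to the link between the two rings. The step drawn here, read from left to right, is a loss of carbon dioxide from a 1,3,4-oxathiazol-2-one to a nitrile sulfide.

Notes on the left side. The heterocycle is a five-membered ring with two carbons and three different heteroatoms, and the molecule carries no formal charges. Going round the ring: C4, N6, S7, C2, O3, and back to C4. C4 is bonded to N6 and O3 within the ring, and its one bond outside the ring goes to the aryl substituent. C2 sits between S7 and O3 and bears a carbonyl oxygen, which has no label. N6 and S7 bear no substituent, and no ring atom bears a hydrogen. The two benzene rings and the cyano group are drawn the same on both sides, so the change is confined to the heterocycle.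

Two ring bonds break: C4-O3 and S7-C2. The ring splits into two fragments. In the small fragment, C2-O3 rises to a double bond, and C2 now bears two doubly bonded oxygens: carbon dioxide. In the other fragment, C4-N6 is drawn as a triple bond, N6 bears a positive formal charge, and S7 is a terminal atom with a negative formal charge.

On geometries from B3LYP-D3(BJ)/def2-SVP throughout: electronic energies in the gas phase, with barriers from the reactant at its lowest located minimum. The barrier of this step: 40.8 kcal/mol at M06-2X/def2-TZVP; 41.8 kcal/mol at ωB97M-V/def2-TZVP; the move, +1.0 kcal/mol. Of its class 170 steps are computed alike: for them that move has a median of +1.1 kcal/mol, and eight of ten lie between +0.7 kcal/mol and +1.2 kcal/mol: this step lies inside that span. In eight of ten or more of these steps the class's median, added to the barrier at M06-2X/def2-TZVP, gave the barrier at ωB97M-V/def2-TZVP to within 0.4 kcal/mol: on a next step of the class computed alike allow for that much. This step's own sum, 41.9 kcal/mol, misses its barrier at ωB97M-V/def2-TZVP by 0.1 kcal/mol: within the allowance; taken as it is, the barrier at M06-2X/def2-TZVP misses that at ωB97M-V/def2-TZVP by 1.0 kcal/mol; this step is one of the 170 steps counted.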